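`C[C:2](=[S:1])[O:6][c:5]1ccccc1Oc1ccccc1>>C[C:2]([S:1][c:5]1ccccc1Oc1ccccc1)=[O:6]`

`C[C:2](=[S:1])[O:6][c:5]1ccccc1-c1ccoc1>>C[C:2]([S:1][c:5]1ccccc1-c1ccoc1)=[O:6]`

One class holds both reactions shown: taken from left to right as drawn, either one is a 1,3 shift of an aryl group from oxygen to sulfur in O-aryl thiono compounds.

Both reactions have the same four labelled atoms, S1, C2, O6 and C5; in each, C2 carries a methyl group and C5 is a carbon of a benzene ring. On the left-hand side of the phenoxy member and of the 3-furyl member alike, O6 links C2 to C5 and S1 is a terminal atom on C2. On the right-hand side of both, S1 is the link between C2 and C5 and O6 is the terminal atom on C2. The right-hand side has the new bond C5-S1, and C5-O6 is lost. C2-S1 drops to a single bond and O6-C2 rises to a double bond. The one changed group stands on the ring carbon next to C5. In the phenoxy member, that group is an unlabelled oxygen atom bearing a second benzene ring. In the 3-furyl member, it is a five-membered ring of four carbons and one oxygen, joined to the benzene ring through a carbon-carbon bond. Neither group stands on a labelled atom. On both sides of each reaction, the ring carbon bearing the group is bonded directly to C5; it lies two bonds from O6 on the left-hand side and two bonds from S1 on the right-hand side.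

Right-hand side less left-hand side, taken between the reactant and the product, each at its lowest located minimum: that is either member's reaction energy; a difference of 1.0 kcal/mol or less is too close to call; above that, the lower reaction energy is the more negative or less positive one; what is compared throughout is the electronic reaction energy at B3LYP-D3(BJ)/def2-SVP; the same structures, those optimised in the gas phase, are used in both media. In the gas phase the reaction energy of the phenoxy member is -11.9 kcal/mol and that of the 3-furyl member -9.7 kcal/mol; the two differ by 2.2 kcal/mol, with the phenoxy member the lower. Taken in a conductor-like polarizable continuum model of toluene, the reaction energy is -12.2 kcal/mol in the phenoxy member's case and -9.8 kcal/mol in the 3-furyl member's; the phenoxy member's reaction energy is the lower of the two, by 2.4 kcal/mol. Run the 3-furyl member's reaction forwards and the phenoxy member's backwards, on paper: the energy of that exchange is the 3-furyl member's reaction energy less the phenoxy member's. The shifts from the gas phase to the conductor-like model of toluene are -0.3 kcal/mol (the phenoxy member) and -0.1 kcal/mol (the 3-furyl member): the difference goes from +2.2 kcal/mol to +2.4 kcal/mol, a change of 0.2 kcal/mol. For 160 counted pairs from 145 reactions of the class, a reaction energy shifts by 0.3 kcal/mol in the median, a difference by 0.1 kcal/mol (sizes only); eight in ten differences change by 0.3 kcal/mol at most; ranking is possible in the gas phase for 60 pairs: in the conductor-like model of toluene the ranking comes out the same in 53, opposite in none, too close to call in 7; the pairs counted for the class include this pair. Looking ahead to the next pair of this class, take the difference in the conductor-like model of toluene to be its value in the gas phase: within 0.3 kcal/mol of that value eight times out of ten; the ranking is kept in 53 of 60 ranked pairs; single reaction energies are shifted at least twice as much, 0.3 kcal/mol against 0.1 kcal/mol in the median; the counts compare one setting with the other and give no verdict on the continuum model. For this pair the rule is off by 0.2 kcal/mol, a miss within the 0.3 kcal/mol that covers eight pairs in ten; the ranking is the same both times: the phenoxy member lies lower in the gas phase and in the conductor-like model of toluene.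

How often such an estimate holds was counted on some computed cases of the class; for further cases it may hold less often.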